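Student: If I know the median barrier of a class of reactions, how closely does it tell me the barrier of one reaction in that class?

Tutor: You are asking how far a class's median can stand in for one of its members. Let us go through one case slowly, and begin with the structures alone.

The reactant is `[H]/N=[CH:6]\[N:9](C)[N:1]=[C:5](C)C`. Read it from the left: an imine carbon, C6, carries one hydrogen and is bonded to N9. N9 also carries a methyl group and is bonded to N1. N1 in turn is doubly bonded to C5, which holds two methyl groups. The product is `[H]/N=[CH:6]\[N+:1](=[C:5](C)C)[N-:9]C`. Now C6 sits on N1, which is drawn with a positive formal charge, and N9 keeps its methyl group and is drawn with a negative formal charge. So the carbon C6 moves from one nitrogen to its neighbour: C6-N1 forms and N9-C6 breaks, while the two nitrogens stay bonded to one another.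

To what class does this reaction belong, and over which reactions are its numbers counted?

The class is defined by the bonds that form, break and change their bond order (C6-N1 forms, N9-C6 breaks, and C5-N1 changes its bond order), by one reactant molecule and by the RGD1 data set, computed anew at B3LYP-D3(BJ)/def2-SVP; nothing else is shared by rule. The numbers of the class are counted over 38 of the reactions of this class from the RGD1 data set that we have computed anew, each with a path of our own that joins its two ends.

Before we use such a card, we ask how close it comes to its own members. To speak of energies we need a convention: energies are given in electronic energy at ωB97M-V/def2-TZVP//B3LYP-D3(BJ)/def2-SVP in the gas phase, unless something else is named, and a barrier is counted from the minimum at the reactant end of the path. Tested on itself, the card shows a mean absolute error of 16.0 kcal/mol for the card's own estimate of the barrier in electronic energy (the median of the other members), each member left out in turn. In the same test, for 11% of the members the left-out estimate lies within two kcal/mol of the calculated barrier. Keep these two numbers in mind as the measure of what a median can do.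

Where does the anchor lie? The calculations yield a median barrier of the class of 57.8 kcal/mol in electronic energy above the minimum at the reactant end of the path. Toward the upper end of the spread stands a 90th-percentile barrier of the class of 72.7 kcal/mol. On the side of the reaction energy, the card holds a median reaction energy of the class of 20.4 kcal/mol in electronic energy.

Now to our reaction. Here the class card's estimate of 57.2 kcal/mol for the barrier in electronic energy above the minimum at the reactant end of the path at ωB97M-V/def2-TZVP//B3LYP-D3(BJ)/def2-SVP in the gas phase, made without this reaction, came out 1.2 kcal/mol too low.

What did the estimate stand against? For this migration of C6 the calculation finds a 58.4 kcal/mol barrier in electronic energy above the minimum at the reactant end of the path at ωB97M-V/def2-TZVP//B3LYP-D3(BJ)/def2-SVP in the gas phase. The product end of the path lies at a reaction energy of 41.2 kcal/mol in electronic energy between the minima at the two ends of the path at ωB97M-V/def2-TZVP//B3LYP-D3(BJ)/def2-SVP in the gas phase. As for the place of the saddle point along the path, the transition state is late.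

How does the card do on the geometry? Among the saddle points of the card there is a 10th-percentile C6-N1 length of 1.57 Å at the transition states of the class, and also a 90th-percentile N9-C6 length of 2.02 Å. For the forming bond, the class card's estimate of 1.73 Å for C6-N1 at the transition state, made without this reaction, came out 0.18 Å too long. For the breaking bond, the class card's estimate of 1.75 Å for N9-C6 at the transition state, made without this reaction, came out 0.04 Å too long. At this reaction's own saddle point, N9-C6 at the transition state, 1.71 Å, is longer than C6-N1, 1.55 Å.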